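The case joins `N#C[C:3]1=[CH:1]C[CH:5]=[CH:7]1` and `[O:8]=[CH:2]C(F)(F)F` to the bicyclic ether `N#C[C:3]1=[CH:7][C@@H:5]2C[C@H:1]1[O:8][C@H:2]2C(F)(F)F`. In the five-membered ring of the carbon partner the cyano group stands on C3, which is drawn with a double bond to C1 and a single bond to C7. C7 in turn is doubly bonded to C5, and a methylene group links C5 back to C1. In the aldehyde the trifluoromethyl group stands on C2, next to the carbonyl oxygen O8. With labels the step reads `N#C[C:3]1=[CH:1]C[CH:5]=[CH:7]1.FC(F)(F)[CH:2]=[O:8]>>N#C[C:3]1=[CH:7][C@@H:5]2C[C@H:1]1[O:8][C@H:2]2C(F)(F)F`. C5-C2 forms and C1-O8 forms. C7-C3 rises to a double bond, while C5-C7, C3-C1 and C2-O8 each drop to a single bond. The reacting atoms form a ring of six atoms at the transition state, and the saddle point treated here is the exo one.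

How high is this saddle point, in which kind of energy, and counted from where? A convention is needed before any value: unless something else is named, an energy here is an electronic energy at ωB97M-V/def2-TZVP on geometries from B3LYP-D3(BJ)/def2-SVP in the gas phase, and a barrier is counted from the separated molecules. Under that convention the computed result is a barrier of 14.9 kcal/mol in electronic energy above the separated molecules at ωB97M-V/def2-TZVP//B3LYP-D3(BJ)/def2-SVP in the gas phase.

The kind of energy is varied next, with the zero kept. With the vibrational ground level included, the same saddle point has a barrier of 17.1 kcal/mol in electronic energy with zero-point energy above the separated molecules at ωB97M-V/def2-TZVP//B3LYP-D3(BJ)/def2-SVP in the gas phase. The enthalpy of activation is the difference in enthalpy between the transition state and the chosen starting point, that is, the electronic difference with zero-point and thermal terms included. For this step it appears as a barrier of 16.2 kcal/mol in enthalpy above the separated molecules at ωB97M-V/def2-TZVP//B3LYP-D3(BJ)/def2-SVP in the gas phase. What does the free energy make of the same point? In the harmonic treatment the calculation yields a barrier of 30.7 kcal/mol in free energy (harmonic, 1 atm) above the separated molecules at ωB97M-V/def2-TZVP//B3LYP-D3(BJ)/def2-SVP in the gas phase. When the low modes are handled differently, the value becomes a barrier of 31.2 kcal/mol in free energy (low modes after Grimme, 1 atm) above the separated molecules at ωB97M-V/def2-TZVP//B3LYP-D3(BJ)/def2-SVP in the gas phase. The standard state is a further setting, and the harmonic value then stands as a barrier of 28.9 kcal/mol in free energy (harmonic, 1 M) above the separated molecules at ωB97M-V/def2-TZVP//B3LYP-D3(BJ)/def2-SVP in the gas phase. With both changes applied, the optimised structures lead to a barrier of 29.3 kcal/mol in free energy (low modes after Grimme, 1 M) above the separated molecules at ωB97M-V/def2-TZVP//B3LYP-D3(BJ)/def2-SVP in the gas phase.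

The remaining question is the starting point of the count. From where else can the climb to this saddle point be counted? With the other starting point, the step has a barrier of 20.1 kcal/mol in electronic energy above the complex of the two partners at ωB97M-V/def2-TZVP//B3LYP-D3(BJ)/def2-SVP in the gas phase. In free energy the corresponding entry is a barrier of 24.3 kcal/mol in free energy (harmonic, 1 M) above the complex of the two partners at ωB97M-V/def2-TZVP//B3LYP-D3(BJ)/def2-SVP in the gas phase. How far apart do the two zeros lie at the level of the geometries? There, counted from the complex of the two partners the barrier in electronic energy at B3LYP-D3(BJ)/def2-SVP in the gas phase is 7.7 kcal/mol higher than counted from the separated molecules. One caution: in a basis of this size each partner borrows the other's basis functions once the two are close, which lowers the complex and the transition state by a few kcal/mol against the separated molecules (basis-set superposition).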